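`F/[CH:8]=[CH:2]/[CH:1]=[CH2:7].C[C:3]1=[CH:9]CCC1=O`

Six atoms carry every change here: C7, C1, C2 and C8 of the fluorinated diene `F/[CH:8]=[CH:2]/[CH:1]=[CH2:7]`, and C3 and C9 of the cyclopentenone `C[C:3]1=[CH:9]CCC1=O`. C8 bears the fluorine and C7 is the methylene end. C3 bears the methyl group and is bonded to the carbonyl carbon, while C9 carries a hydrogen. At the transition state of each path the reacting atoms form a ring of six atoms.

Which ends can meet? There are two ways to pair them. On the meta paths C7-C3 forms and C8-C9 forms, as in `F/[CH:8]=[CH:2]/[CH:1]=[CH2:7].C[C:3]1=[CH:9]CCC1=O>>C[C@@:3]12C(=O)CC[C@@H:9]1[C@H:8](F)[CH:2]=[CH:1][CH2:7]2`. On the ortho paths C7-C9 forms and C8-C3 forms, as in `F/[CH:8]=[CH:2]/[CH:1]=[CH2:7].C[C:3]1=[CH:9]CCC1=O>>C[C@@:3]12C(=O)CC[C@@H:9]1[CH2:7][CH:1]=[CH:2][C@@H:8]2F`. Each pairing comes in an endo and an exo shape, which gives four paths. The endo meta path ends in `C[C@:3]12[CH2:7][CH:1]=[CH:2][C@@H:8](F)[C@H:9]1CCC2=O`, the exo meta path in `C[C@:3]12[CH2:7][CH:1]=[CH:2][C@H:8](F)[C@H:9]1CCC2=O`, the endo ortho path in `C[C@@:3]12C(=O)CC[C@@H:9]1[CH2:7][CH:1]=[CH:2][C@@H:8]2F` and the exo ortho path in `C[C@@:3]12C(=O)CC[C@@H:9]1[CH2:7][CH:1]=[CH:2][C@H:8]2F`. In all of them C1-C2 rises to a double bond, while C1-C7, C2-C8 and C3-C9 drop to single bonds.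

Three things are open. How evenly do the two new bonds close in each path? How high is each barrier? Do the products differ in energy?

The lengths come up at once, beginning with the endo meta path. In the optimised saddle point C7-C3 at the transition state of the endo meta path, 2.40 Å, is longer than C8-C9, 2.10 Å. For its exo partner, C8-C9 at the transition state of the exo meta path, 2.13 Å, is shorter than C7-C3, 2.37 Å.

What of the ortho pairing? There C8-C3 at the transition state of the endo ortho path, 2.47 Å, is longer than C7-C9, 2.06 Å. In the exo shape C7-C9 at the transition state of the exo ortho path, 2.10 Å, is shorter than C8-C3, 2.42 Å.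

Lengths are one yardstick and bond orders another; by bond order is meant the Wiberg bond order in the IAO basis, at B3LYP-D3(BJ)/def2-SVP. On the endo meta path C8-C9 has covered 43% of the way to its product bond order at the transition state of the endo meta path, and C7-C3 has covered 27% of the way to its product bond order. In the calculation C8-C9 is further along than C7-C3 at the transition state of the endo meta path. On the exo meta path C8-C9 has covered 41% of the way to its product bond order at the transition state of the exo meta path, and C7-C3 has covered 29% of the way to its product bond order.

The same question goes to the ortho paths. On the endo ortho path C7-C9 has covered 47% of the way to its product bond order at the transition state of the endo ortho path, and C8-C3 has covered 24% of the way to its product bond order. By this yardstick C7-C9 is further along than C8-C3 at the transition state of the endo ortho path. For the exo ortho path, C7-C9 is further along than C8-C3 at the transition state of the exo ortho path.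

Where along the way from reactants to product do these saddle points lie? By the computed structures, the transition state is early in all four paths.

Now the energies, for which a convention is needed: the level is ωB97M-V/def2-TZVP//B3LYP-D3(BJ)/def2-SVP in the gas phase and the energies are given in electronic energy, unless something else is named; a barrier is counted from the separated molecules. The endo meta path has a 21.0 kcal/mol barrier in electronic energy above the separated molecules at ωB97M-V/def2-TZVP//B3LYP-D3(BJ)/def2-SVP in the gas phase on the endo meta path. The exo meta path has a 22.2 kcal/mol barrier in electronic energy above the separated molecules at ωB97M-V/def2-TZVP//B3LYP-D3(BJ)/def2-SVP in the gas phase on the exo meta path. The endo ortho path comes to a 21.6 kcal/mol barrier in electronic energy above the separated molecules at ωB97M-V/def2-TZVP//B3LYP-D3(BJ)/def2-SVP in the gas phase on the endo ortho path. The exo ortho path shows a 22.5 kcal/mol barrier in electronic energy above the separated molecules at ωB97M-V/def2-TZVP//B3LYP-D3(BJ)/def2-SVP in the gas phase on the exo ortho path. Across the four, the calculation finds a range of 1.5 kcal/mol between the lowest and the highest value of the barrier in electronic energy above the separated molecules at ωB97M-V/def2-TZVP//B3LYP-D3(BJ)/def2-SVP in the gas phase in the series.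

What does the change of shape do within one pairing? For the meta pair, from the exo meta path to the endo meta path the barrier in electronic energy above the separated molecules at ωB97M-V/def2-TZVP//B3LYP-D3(BJ)/def2-SVP in the gas phase goes down by 1.2 kcal/mol, from 22.2 kcal/mol to 21.0 kcal/mol. For the ortho pair, the barrier in electronic energy above the separated molecules at ωB97M-V/def2-TZVP//B3LYP-D3(BJ)/def2-SVP in the gas phase on the endo ortho path, 21.6 kcal/mol, and that on the exo ortho path, 22.5 kcal/mol, are about the same.

Do the four products differ? They stand in rising order of the reaction energy in electronic energy between the separate, relaxed molecules of the two sides at ωB97M-V/def2-TZVP//B3LYP-D3(BJ)/def2-SVP in the gas phase: the exo meta path, -40.9 kcal/mol, and the endo meta path, -40.7 kcal/mol, and the endo ortho path, -40.4 kcal/mol, about the same; the exo ortho path, -38.9 kcal/mol.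

That leaves the two endo paths, which differ in the pairing of the ends. Set side by side, the barrier in electronic energy above the separated molecules at ωB97M-V/def2-TZVP//B3LYP-D3(BJ)/def2-SVP in the gas phase of the endo meta path and that of the endo ortho path lie 0.6 kcal/mol apart, which counts as about the same. As for a verdict, the endo meta path and the endo ortho path lie too close to name a winner.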